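Look at the groups on the reacting atoms of `[H]/N=[C:3](\[NH:6]O)[N:8](N)[CH:2]=C`: C3 carries three nitrogens, an imine nitrogen by a double bond, and N6 and N8 by single bonds. What sits on those two? N6 bears a hydroxyl group and one hydrogen, and N8 bears an amino group and a vinyl group, attached through its inner carbon, C2. Besides N8, C2 bears one hydrogen and a double bond to a terminal methylene carbon. The whole reaction, as drawn, is `[H]/N=[C:3](\[NH:6]O)[N:8](N)[CH:2]=C>>N=[C:3]=[N:8]N.C=[CH:2][NH:6]O`. In this step a carbon-nitrogen bond forms, two carbon-nitrogen bonds break and a carbon-nitrogen single bond becomes a double bond; the steps of its class, steps that start from one molecule, taken from a public data set and computed anew, all share this pattern of bonds between the same elements. The class takes in which changing bonds share an atom and leaves out all else in a structure; in size the members go up to 10 non-hydrogen atoms.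

Which bonds change, then? Two bonds break, N6-C3 and N8-C2. One new bond forms, N6-C2. The N8-C3 bond rises to a double bond. Which atoms are involved at the saddle point? There C2, N8, C3 and N6, the reacting atoms, form a ring of four atoms. And what do you get at the end? One molecule gives two. In `N=[C:3]=[N:8]N`, C3 bears two double bonds, one to the imine nitrogen and one to N8, and N8 now has the amino group as its one other neighbour. In `C=[CH:2][NH:6]O`, the new bond puts the vinyl group on N6, which bears it in place of C3.

One level throughout, B3LYP-D3(BJ)/def2-SVP, geometries and harmonic frequencies included; 298.15 K, an ideal gas at 1 atm; in this class one molecule passes through the saddle point; each barrier is taken from the minimum at the reactant end of the path. A Gibbs free energy of activation adds to the electronic barrier the changes in zero-point energy, thermal enthalpy and, times minus the temperature, entropy. A correction of -2.7 kcal/mol leads from this step's barrier of 72.6 kcal/mol in electronic energy to 69.9 kcal/mol in free energy. By itself the entropy term is -0.1 kcal/mol: on one molecule's way to the saddle point, translation and nearly all rotation stay as they were. 156 of this class's steps give a median correction of -1.9 kcal/mol; their middle four fifths span -3.6 kcal/mol to -0.6 kcal/mol; the step told here lies inside that range. Taking 1.9 kcal/mol off the electronic barrier of each of these steps gave the one in free energy to within 1.7 kcal/mol in at least four cases in five: the margin to keep. For this step the median correction gives 70.7 kcal/mol, the computed barrier 69.9 kcal/mol: a gap of 0.8 kcal/mol, inside the margin.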